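When `CC(=O)/[CH:7]=[N+:5](/C)[O-:4]` meets `FC(F)C[C:1]#[CH:3]`, which alkyne carbon does O4 end up on?

I start with the structures. In the nitrogen compound, C7 is double-bonded to N5. N5 bears the positive charge and a methyl group. O4 is bonded to N5 and bears the negative charge. C7 also carries an acetyl group. I mark C7 and O4 as the two ends of a three-atom unit.

The partner has a triple bond between C1 and C3. C1 carries the difluoroethyl chain. C3 carries a hydrogen. Two new bonds have to join these molecules, and a ring of five atoms results: C7, N5, O4, C1 and C3.

There are two ways to pair the ends. I write both down. One way is `CC(=O)/[CH:7]=[N+:5](/C)[O-:4].FC(F)C[C:1]#[CH:3]>>CC(=O)[C@@H:7]1[N:5](C)[O:4][CH:3]=[C:1]1CC(F)F`. Here C7-C1 forms and O4-C3 forms. C1, the substituted carbon, ends up on C7, and I call this the substituted carbon at carbon path. The other way is `CC(=O)/[CH:7]=[N+:5](/C)[O-:4].FC(F)C[C:1]#[CH:3]>>CC(=O)[C@H:7]1[N:5](C)[O:4][C:1](CC(F)F)=[CH:3]1`. Here C7-C3 forms and O4-C1 forms. C1 ends up on O4, and the product is `CC(=O)[C@@H:7]1[CH:3]=[C:1](CC(F)F)[O:4][N:5]1C`. This is the substituted carbon at oxygen path. On both paths C7-N5 drops to a single bond and C1-C3 drops to a double bond.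

Same atoms, same ring size, different pairing. What does each transition state look like? How high is each barrier? Which pairing comes out ahead?

I take the substituted carbon at carbon path now. At its transition state the reacting atoms form a ring of five atoms, and the carbonyl group on C7 is s-trans. The saddle point shows lengths of 2.21 Å for C7-C1 and 2.02 Å for O4-C3 at the transition state of the substituted carbon at carbon path. The bond orders are of Wiberg's kind, in the IAO basis, at B3LYP-D3(BJ)/def2-SVP. By that count, how far have these bonds come? On average the two forming bonds stand at 33% of their change in bond order at the transition state of the substituted carbon at carbon path.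

On to the substituted carbon at oxygen path. Its transition state also has a ring of five reacting atoms and an s-trans carbonyl group on C7. This saddle point shows lengths of 2.14 Å for C7-C3 and 2.14 Å for O4-C1 at the transition state of the substituted carbon at oxygen path. On average the two forming bonds stand at 32% of their change in bond order.

Both geometries are in hand. Now the energies. Unless the sentence names something else, read every energy as electronic energy at ωB97M-V/def2-TZVP on geometries from B3LYP-D3(BJ)/def2-SVP in the gas phase and every barrier as measured from the separated molecules. How high is each barrier? Going from the substituted carbon at carbon path to the substituted carbon at oxygen path lowers the barrier in electronic energy above the separated molecules at ωB97M-V/def2-TZVP//B3LYP-D3(BJ)/def2-SVP in the gas phase by 1.4 kcal/mol, from 11.0 kcal/mol to 9.6 kcal/mol. On my opening question, the substituted carbon at oxygen path is favoured over the substituted carbon at carbon path, of the paths computed.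

Next I look at what separates the two saddle points. Where do they stand along their paths? The transition state is early in both paths. How do the two new bonds stand against each other on the substituted carbon at carbon path? O4-C3 and C7-C1 are about equally far along at the transition state of the substituted carbon at carbon path. And how do the two paths compare in synchronicity? The synchronicity at the transition state of the substituted carbon at carbon path, 0.98, is larger than that at the transition state of the substituted carbon at oxygen path, 0.89.

I turn to the two products. What does each ring give relative to its starting molecules? The reaction energy in electronic energy between the separate, relaxed molecules of the two sides at ωB97M-V/def2-TZVP//B3LYP-D3(BJ)/def2-SVP in the gas phase on the substituted carbon at carbon path, -50.3 kcal/mol, is higher than that on the substituted carbon at oxygen path, -52.2 kcal/mol.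

A last look at the two barriers: the barrier in electronic energy above the separated molecules at B3LYP-D3(BJ)/def2-SVP in the gas phase on the substituted carbon at carbon path, 6.1 kcal/mol, is higher than that on the substituted carbon at oxygen path, 5.0 kcal/mol.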